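The reaction `C/[N:8]=[C:7](\C1OCCO1)[O:2][c:6]1ccccc1>>C[N:8]([C:7](C1OCCO1)=[O:2])[c:6]1ccccc1` starts from a phenyl ring held on O2 through its ring carbon C6, with a methyl group on N8. The step drawn here, read from left to right, is a Chapman rearrangement.

What else sits at the reacting atoms of the left-hand molecule? C7 carries three partners: N8 through a double bond, O2 through a single bond, and a dioxolane ring through a single bond. That ring has five atoms, three carbons and two oxygens, and the ring carbon bonded to C7 lies between the two oxygens. O2 bridges C7 and C6. N8 has two neighbours, the methyl carbon and C7.

Which bonds change? Four bonds change, all among C6, O2, C7 and N8. The new bond C6-N8 forms and C6-O2 breaks. O2-C7 rises to a double bond, and C7-N8 drops to a single bond. One bond therefore forms, one breaks, and two change their order in the same step.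

What is new in the product? The molecule `C[N:8]([C:7](=[O:2])C1OCCO1)[c:6]1ccccc1` is an amide. N8 now bears the phenyl ring, the methyl group and C7, all through single bonds, and O2 is a carbonyl oxygen bonded to C7 alone.

What stays as drawn? Both sides hold the same atoms. The phenyl ring keeps its six carbons, with C6 among them, and the dioxolane ring stays on C7, with none of its own bonds among those that change.

Electronic energies in the gas phase, barriers from the reactant at its lowest located minimum; both levels on geometries from B3LYP-D3(BJ)/def2-SVP. This step's barrier reads 40.9 kcal/mol at B3LYP-D3(BJ)/def2-SVP and 40.6 kcal/mol at B3LYP-D3(BJ)/def2-TZVP, a move by -0.3 kcal/mol. For that change the class's median is -0.5 kcal/mol over 102 steps computed alike; eight of ten lie between -1.8 kcal/mol and +0.1 kcal/mol; this step lies inside that span. Between B3LYP-D3(BJ)/def2-SVP and B3LYP-D3(BJ)/def2-TZVP the class's median move is small, -0.5 kcal/mol: on a next step of this class computed alike it is the allowance that counts: 1.3 kcal/mol around the barrier at B3LYP-D3(BJ)/def2-SVP with the median added, as in eight of ten or more of these steps. On this step itself 40.9 kcal/mol with the median added gives 40.4 kcal/mol, 0.2 kcal/mol from the 40.6 kcal/mol at B3LYP-D3(BJ)/def2-TZVP: within that allowance.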